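`CO[c:6]1[cH:1][cH:4]oc(=O)[cH:9]1.CO[C:3]#[C:8]C>>CO[C:6]1=[CH:1][C@@H:4]2OC(=O)[C@H:9]1[C:8](C)=[C:3]2OC`

`CO[c:6]1[cH:1][cH:4]oc(=O)[cH:9]1.CS[C:3]#[C:8]C>>CO[C:6]1=[CH:1][C@@H:4]2OC(=O)[C@H:9]1[C:8](C)=[C:3]2SC`

Read from left to right, both reactions drawn here are of one class: each is a Diels-Alder reaction of a 2-pyrone with an alkyne.

The pyrone stays the same in the methoxy member and the methylthio member: it carries a methoxy group on C6. It is a six-membered lactone ring, with the ring oxygen between the carbonyl carbon and C4. C9 stands on the other side of the carbonyl carbon, and C1 links C4 to C6. The alkyne has the same frame in both: C3 and C8 are joined by a triple bond, and C8 carries a methyl group.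

In both reactions two bonds form, C9-C8 and C4-C3, and no bond breaks. C6-C1 rises to a double bond, C8-C3 is a double bond in the product, and C1-C4 and C9-C6 are single bonds there.

The one group that changes sits on C3, an atom that gains a bond, the new one to C4. The methoxy member has a methoxy group there, bound through oxygen; the methylthio member has a methylthio group, bound through sulfur. Each product is a bridged bicyclic lactone. Its bridgeheads, C4 and C9, are linked by the lactone bridge, by C1 and C6, and by C3 and C8.

Which barrier is the lower is said only for gaps over 1.0 kcal/mol; the barriers are given in electronic energy, in the gas phase; the energies at both levels rest on the geometries optimised at B3LYP-D3(BJ)/def2-SVP; both members' barriers are counted from the separated molecules.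

The barriers at B3LYP/def2-SVP are 31.2 kcal/mol for the methoxy member and 31.7 kcal/mol for the methylthio member; with 0.5 kcal/mol between the two, the barriers are too close to call.

At B3LYP-D3(BJ)/def2-SVP one finds a barrier of 22.0 kcal/mol for the methoxy member and of 20.9 kcal/mol for the methylthio member; the methylthio member's is the lower by 1.1 kcal/mol.

From B3LYP/def2-SVP to B3LYP-D3(BJ)/def2-SVP the methoxy member's barrier moves by -9.2 kcal/mol and the methylthio member's by -10.8 kcal/mol: the gap (the methylthio member's barrier less the methoxy member's) goes from +0.5 kcal/mol to -1.1 kcal/mol and so moves by 1.6 kcal/mol.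

Over 533 counted pairs, made of 315 reactions of this class, the sizes of the moves have these medians: 9.3 kcal/mol for a barrier, 0.9 kcal/mol for a gap; for eight of ten gaps the move is 2.0 kcal/mol or less; of the 329 pairs whose gap is called at B3LYP/def2-SVP, the order at B3LYP-D3(BJ)/def2-SVP is the same in 238, the reverse in 6 and too close to call in 85; this pair is among those counted.

As for a further pair of this class, the gap at B3LYP/def2-SVP carries over to B3LYP-D3(BJ)/def2-SVP as it is, within 2.0 kcal/mol in eight cases of ten; against a gap's 0.9 kcal/mol, a barrier's own median move is 9.3 kcal/mol: twice as much or more; these numbers leave aside how near either level comes to the truth.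

With 1.6 kcal/mol, the move of this pair's gap lies within the allowance of 2.0 kcal/mol; the order of the two is too close to call at B3LYP/def2-SVP and called at B3LYP-D3(BJ)/def2-SVP, with the methylthio member the lower.

How often such an estimate holds was counted on some computed cases of the class; for further cases it may hold less often.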